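I read the groups off the drawing: `CC[N:4]=[N+:6]=[N-:8].CC(=O)[C:7](C)=[CH2:1]>>CC[N:4]1[N:6]=[N:8][C@:7](C)(C(C)=O)[CH2:1]1`. N4 carries the ethyl group. N6 is the middle nitrogen and N8 the terminal one. C7 carries a methyl group and an acetyl group. C1 is a methylene end with no group on it. C1 and C7 share the double bond. I commit to the pairing as drawn: N4-C1 forms and N8-C7 forms. The new ring has five atoms: N4, N6, N8, C7 and C1. C1-C7 drops to a single bond. N4-N6 drops to a single bond.

As drawn, from left to right, this step is a 1,3-dipolar cycloaddition of an azide to an alkene.

What barrier would one expect from these structures? The forecaster reasoned that the azide would have to bend and lose its conjugation. It reasoned that the acetyl group should lower the barrier somewhat. It thought that the methyl group on C7 would raise the barrier again, since N8 must approach at that carbon. Forming a quaternary carbon was thought to cost energy as well.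

What about the overall energy? The forecaster reasoned that one carbon-carbon pi bond and one nitrogen-nitrogen pi bond would be traded for two new bonds and a five-membered ring. It expected the gain to be tempered by the lost conjugation between carbonyl and alkene and by the new quaternary centre. It judged the step to be downhill in electronic energy.

Now I fix the terms of the count: unless something else is named, barriers are counted from the separated molecules and given in electronic energy, in the gas phase, at ωB97M-V/def2-TZVP//B3LYP-D3(BJ)/def2-SVP. The calculation finds a barrier that comes to 15.4 kcal/mol above the separated molecules, in electronic energy at ωB97M-V/def2-TZVP//B3LYP-D3(BJ)/def2-SVP in the gas phase. The blind forecast of 21.0 kcal/mol for the barrier in electronic energy above the separated molecules at ωB97M-V/def2-TZVP//B3LYP-D3(BJ)/def2-SVP in the gas phase lies 5.6 kcal/mol over the calculated value.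

I go through the kinds of energy one at a time. Zero-point energy comes first, and with it I get a barrier that comes to 16.7 kcal/mol above the separated molecules, in electronic energy with zero-point energy at ωB97M-V/def2-TZVP//B3LYP-D3(BJ)/def2-SVP in the gas phase.

The enthalpy of activation is the heat the molecules must take up at constant pressure to pass from the separated state to the saddle point. For this step I have a barrier that comes to 16.0 kcal/mol above the separated molecules, in enthalpy at ωB97M-V/def2-TZVP//B3LYP-D3(BJ)/def2-SVP in the gas phase.

Next is the harmonic treatment, which brings a barrier that comes to 30.2 kcal/mol above the separated molecules, in free energy (harmonic, 1 atm) at ωB97M-V/def2-TZVP//B3LYP-D3(BJ)/def2-SVP in the gas phase. The low modes after Grimme give a barrier that comes to 30.2 kcal/mol above the separated molecules, in free energy (low modes after Grimme, 1 atm) at ωB97M-V/def2-TZVP//B3LYP-D3(BJ)/def2-SVP in the gas phase. Changing the standard state as well, I arrive at a barrier that comes to 28.3 kcal/mol above the separated molecules, in free energy (low modes after Grimme, 1 M) at ωB97M-V/def2-TZVP//B3LYP-D3(BJ)/def2-SVP in the gas phase.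

Now I go to where the step leads. The path ends with a -25.6 kcal/mol reaction energy between the minima at the two ends of the path, in electronic energy at ωB97M-V/def2-TZVP//B3LYP-D3(BJ)/def2-SVP in the gas phase. The geometry level has a -20.5 kcal/mol reaction energy between the minima at the two ends of the path, in electronic energy at B3LYP-D3(BJ)/def2-SVP in the gas phase. The relaxed molecules show a -30.1 kcal/mol reaction energy between the separate, relaxed molecules of the two sides, in electronic energy at ωB97M-V/def2-TZVP//B3LYP-D3(BJ)/def2-SVP in the gas phase. The blind forecast of -19.0 kcal/mol for the reaction energy in electronic energy between the separate, relaxed molecules of the two sides at ωB97M-V/def2-TZVP//B3LYP-D3(BJ)/def2-SVP in the gas phase lies 11.1 kcal/mol over the calculated value.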